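The bonds to be made and broken carry their atom labels in this reaction: `CC1(O)C[CH2:6][C:5]1(O)[OH:9]>>CC(O)(C[CH3:6])[C:5](O)=[O:9]`. The steps of one class all share one pattern of changing bonds between the same elements; in this step a carbon-hydrogen bond forms, a carbon-carbon bond breaks, a hydrogen-oxygen bond breaks and a carbon-oxygen single bond becomes a double bond; the members are steps that start from one molecule, taken from two public data sets and computed anew. For the class it counts which bonds change and which of them share an atom, nothing else in the molecule; no member has more than 10 non-hydrogen atoms.

The bond to make is C6-H9. The bonds to break are O9-H9 and C5-C6, and C5-O9 rises to a double bond. Read as a synthetic chemist reads a drawing, the starting material is a cyclobutane with three hydroxy groups and one methyl group on its four-membered ring. C5 bears two of those hydroxy groups, which makes it the hydrate of a ring ketone; O9 with its hydrogen H9 is one of the pair. C6 is a plain ring methylene carbon with two hydrogens, bonded directly to C5. The other neighbour of C5 in the ring is a carbon bearing the methyl group and the third hydroxy group, and a second methylene carbon links that carbon to C6. The hydrogen H9 leaves O9 and ends on C6, the very carbon that gives up its bond to C5. At the saddle point, H9, O9, C5 and C6 form a ring of four atoms. The product is an open-chain carboxylic acid: C5 is its acid carbon, with a double bond to O9 and one hydroxy group, and C6 is a new methyl end with three hydrogens, the tail of a new ethyl group.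

Both barriers count from the minimum at the reactant end of the path, at B3LYP-D3(BJ)/def2-SVP, with geometries and harmonic frequencies of that level, as an ideal gas at 298.15 K and 1 atm; in this class one molecule passes through the saddle point. Three terms lead from the electronic barrier to the free energy of activation: zero-point energy, thermal enthalpy, and minus the temperature times the entropy, each as a change. This step's barrier: 61.6 kcal/mol in electronic energy, 56.9 kcal/mol in free energy; the correction is -4.7 kcal/mol. -0.2 kcal/mol is the entropy term by itself: translation and nearly all rotation of the single molecule carry through to the saddle point unchanged. The class is counted over 191 steps: their median correction is -5.2 kcal/mol, and four in five of them fall between -6.4 kcal/mol and -3.9 kcal/mol; the step told here lies inside that range. To estimate a further step of this class, take 5.2 kcal/mol off its electronic barrier and expect to be within 1.3 kcal/mol, as for at least four in five counted steps. Here: 56.4 kcal/mol with the median correction, 56.9 kcal/mol by the calculation: 0.5 kcal/mol apart, inside the margin.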